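`C/[N+:3]([CH2-:1])=[CH:7]\[C:4](C)=O.c1cncc([C:8]#[CH:6])c1>>C[N:3]1[CH2:1][C:8](c2cccnc2)=[CH:6][C@H:7]1[C:4](C)=O`

`C/[N+:3]([CH2-:1])=[CH:7]\[C:4](C)=[O:10].FC(F)(F)[C:8]#[CH:6]>>C[N:3]1[CH2:1][C:8](C(F)(F)F)=[CH:6][C@@H:7]1[C:4](C)=[O:10]`

The two reactions shown share their class: either one, taken from left to right as drawn, is a 1,3-dipolar cycloaddition of an azomethine ylide to an alkyne.

The group on C8 is the single change: a 3-pyridyl group in the 3-pyridyl member, a trifluoromethyl group in the trifluoromethyl member. The left-hand side of each reaction holds two molecules. One is the azomethine ylide, the same in both members: a nitrogen, N3, that bears a methyl group, a methylene end C1 with the formal minus charge, and a double bond to C7, which carries an acetyl group through C4. The formal plus charge stands on N3. The other molecule is the terminal alkyne, with a hydrogen on C6 and the varied group on C8. The right-hand side of each reaction is one molecule, and it contains a five-membered ring with one nitrogen in it. Its ring atoms are N3, C1, C8, C6 and C7, in that order. Two new bonds make the ring: C7-C6 forms and C1-C8 forms. C6-C8, a triple bond on the left-hand side, is a double bond on the right-hand side. The carbon-nitrogen double bond at C7 is gone, with a single bond in its place. The formal charges on N3 and C1 are gone as well. The varied group is attached to C8 on both sides. C8 is an atom whose bonds change: on the left-hand side it is an end of the triple bond, and on the right-hand side it is the ring carbon that carries the new bond to C1 and the double bond to C6.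

A reaction energy is, for both members, the difference between the separate, relaxed molecules of the two sides, left-hand side subtracted from right-hand side; neither the kind of energy nor the medium changes: each number is an electronic reaction energy in the gas phase; a difference of 1.0 kcal/mol or less is too close to call; above that, the lower reaction energy is the more negative or less positive one; structures are not part of the comparison: reactants and products are those optimised at B3LYP-D3(BJ)/def2-SVP for both levels. The 3-pyridyl member's reaction energy at B3LYP-D3(BJ)/def2-SVP amounts to -71.3 kcal/mol, the trifluoromethyl member's to -78.5 kcal/mol; the difference comes to 7.2 kcal/mol, and the lower value belongs to the trifluoromethyl member. At ωB97M-V/def2-TZVP, -75.6 kcal/mol is computed as the reaction energy of the 3-pyridyl member, -82.7 kcal/mol as that of the trifluoromethyl member: the trifluoromethyl member is lower in reaction energy by 7.1 kcal/mol. Run the trifluoromethyl member's reaction forwards and the 3-pyridyl member's backwards, on paper: the energy of that exchange is the trifluoromethyl member's reaction energy less the 3-pyridyl member's. As the level changes, the 3-pyridyl member's reaction energy shifts by -4.3 kcal/mol, the trifluoromethyl member's by -4.2 kcal/mol; that takes the difference from -7.2 kcal/mol to -7.1 kcal/mol: a change of 0.1 kcal/mol. The count for this class covers 545 pairs built from 374 reactions: 0.8 kcal/mol is the median size of a difference's change, 3.6 kcal/mol that of a reaction energy's shift; in eight pairs out of ten the change is 1.9 kcal/mol or less; a lower member can be named at B3LYP-D3(BJ)/def2-SVP in 468 pairs: at ωB97M-V/def2-TZVP the same member is lower in 447, the other in none, and the call is too close in 21; this pair was itself counted. On a further pair from this class, the difference at B3LYP-D3(BJ)/def2-SVP is kept as the estimate at ωB97M-V/def2-TZVP, with 1.9 kcal/mol either way covering eight cases out of ten; the ranking is kept in 447 of 468 ranked pairs; the 0.8 kcal/mol of a difference compares with 3.6 kcal/mol for a reaction energy on its own: at least double; the counts compare one setting with the other and give no verdict on either level. Carried over unchanged, this pair's difference would be off by 0.1 kcal/mol, within the 1.9 kcal/mol allowed; at B3LYP-D3(BJ)/def2-SVP as at ωB97M-V/def2-TZVP, the lower reaction energy belongs to the trifluoromethyl member.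

How often such an estimate holds was counted on some computed cases of the class; for further cases it may hold less often.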